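The substrate in `n1(Cc2ccccc2)cc(c2c1[n:8]cc(c2)OC)CN(C)C.[CH3:3][Cl:7]>>c12c([n+:8]([CH3:3])cc(OC)c2)n(cc1CN(C)C)Cc1ccccc1.[Cl-:7]` is built on a six-membered ring fused to a five-membered ring. Its reacting atom, the ring nitrogen N8, has two carbon neighbours: a ring-fusion carbon, itself bonded to the ring nitrogen that carries the benzyl group, and a ring carbon bearing hydrogen, beyond which stands the carbon with the methoxy group. The dimethylamino group stands on a methylene attached to the five-membered ring, and its nitrogen keeps its bonds in the drawn product. The other reacting centre, C3, carries three hydrogens and Cl7. The step is a halide displacement at carbon by a pyridine-type nitrogen. N8-C3 forms and C3-Cl7 breaks. In the product N8 bears a positive formal charge, and Cl7 is a chloride anion.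

The structures as drawn leave several matters open, and the bond lengths come up for discussion here. The chloromethane in the reactant has C3-Cl7 of length 1.79 Å in the path's first minimum. How long are the forming and breaking bonds at the saddle point? The optimised structure shows lengths of 1.92 Å for N8-C3 and 2.34 Å for C3-Cl7 at the saddle. On the product side, the computation finds an N8-C3 length of 1.47 Å at the path's product end.

Lengths alone do not complete the description of the saddle point. For the next measure, Wiberg bond orders and charges are from GFN2-xTB. How far has each bond changed at the transition state? The structure there has N8-C3 with a bond order of 0.42 in the transition structure and C3-Cl7 with a bond order of 0.49. Which partner has given electrons at that geometry? The substrate has given up charge at the saddle point, and the chloromethane has taken up charge at the transition state.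

One question remains: how high is the barrier? The origin of the energies and structures is the neural network potential OrbMol v2. Here, barriers count from the complex of the two partners, in gas-phase electronic energy, save where noted. For this one step, the calculation yields a barrier of 35.9 kcal/mol. The path started from one starting conformer. The potential was trained to match ωB97M-V with def2-TZVPD.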